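In `[N-:7]=[N+:6]=[O:1].C[C:3]#[C:9]c1ccoc1>>C[c:3]1[n:7][n:6][o:1][c:9]1-c1ccoc1` the bonds to be made are O1-C9 and N7-C3, and none is broken outright. As drawn, from left to right, this step is a 1,3-dipolar cycloaddition of nitrous oxide to an alkyne. Nitrous oxide, `[N-:7]=[N+:6]=[O:1]`, is drawn as an open chain of three atoms. N7 stands at one end and carries the formal negative charge, the central N6 carries the formal positive charge, and O1 stands at the other end. A double bond joins N7 to N6, and a second double bond joins N6 to O1. In the alkyne `C[C:3]#[C:9]c1ccoc1`, a triple bond joins C3 to C9. The two alkyne carbons bear different groups: C3 carries a methyl group, and C9 carries a furan ring, attached through a ring carbon that is not adjacent to the ring oxygen. O1 bonds to the furan-bearing C9, and N7 bonds to the methyl-bearing C3. The product `C[c:3]1[n:7][n:6][o:1][c:9]1-c1ccoc1` contains a new five-membered ring of O1, N6, N7, C3 and C9, drawn with no formal charges. In it, C3 bears the methyl group and N7, while C9 bears the furan ring and O1. Gas phase, electronic energies, barriers from the separated molecules; the geometries come from B3LYP-D3(BJ)/def2-SVP. The barrier of this step: 29.2 kcal/mol at B3LYP/def2-SVP; 24.4 kcal/mol at B3LYP-D3(BJ)/def2-SVP; the move, -4.8 kcal/mol. Computed alike, 119 steps of its class show a median move of -4.4 kcal/mol; the middle eight tenths reach from -5.2 kcal/mol to -3.9 kcal/mol: this step lies inside that span. For a next step computed alike, put the B3LYP-D3(BJ)/def2-SVP barrier at the B3LYP/def2-SVP barrier plus the class's median, allowance 0.8 kcal/mol: the sum lay that near in eight of ten or more of the steps counted. With nothing added this step's barriers at B3LYP/def2-SVP and at B3LYP-D3(BJ)/def2-SVP lie 4.8 kcal/mol apart; with the median added the sum reads 24.8 kcal/mol and misses by 0.4 kcal/mol: within the allowance. This step belongs to the 119 steps counted.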